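The step on the page is `c1cc(OCCCOc2c3c(c(c[c:9]2[Cl:4])Cl)cccn3)c(c(c1F)C(=O)N)F.[c:6]1([O-:7])ccccc1>>c1(C(N)=O)c(F)c(ccc1F)OCCCOc1c2ncccc2c(Cl)c[c:9]1[O:7][c:6]1ccccc1.[Cl-:4]`.

The forecaster thought that C9 would be poorly activated, with no nitro or cyano group ortho or para to it. The forecaster reasoned that the neighbouring alkoxy group would donate electron density into the ring. It reasoned that the second chlorine would offer only weak inductive pull from its meta position. The forecaster judged that the ring nitrogen would be badly placed to take charge from this carbon. It concluded that the ring could hold no true anionic adduct. The forecaster pictured a single displacement with no stable intermediate. It expected a transition state late in carbon-oxygen bond formation. The forecaster expected C9-O7 there to be short of a finished aryl ether bond. It also expected C9-Cl4 to be noticeably stretched from its normal value. The forecaster thought that phenoxide would be a weak and soft oxygen nucleophile. It reasoned that the anion would bind to the amide hydrogens of the substrate. The forecaster expected part of that binding to be given up as the oxygen moved to C9. It concluded that these points would all push the barrier up.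

Now the drawn structures. In the substrate C9 carries Cl4 and stands next to the ring carbon that bears the oxygen of the linker. Two bonds change at C9: C9-O7 forms and C9-Cl4 breaks. Cl4 leaves as chloride, and O7 stays bonded to C6 in the product. What happens here is an attack of an anion at an aromatic carbon that carries a halogen.

The source of coordinates and energies is a neural network potential named OrbMol v2. Barriers start from the complex of both partners, as gas-phase electronic energy, where nothing else is named.

For the step as a whole, the calculation arrives at a reaction energy of -10.7 kcal/mol, between the two end minima, where the products lie together as one complex. The climb comes out as a barrier of 22.1 kcal/mol. The blind guess of 31.0 kcal/mol for the barrier ended up 8.9 kcal/mol too high. The path was followed from a single starting conformer.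

Next comes the geometry. GFN2-xTB gave both the charges and the Wiberg bond orders. Within the phenoxide, the computed saddle point shows a bond order of 1.18 for C6-O7 at the saddle. In the product the new ether bond shows C9-O7 of length 1.37 Å at the path's end. At the saddle point this forming bond carries a bond order of 0.50 for C9-O7 at the transition state and a C9-O7 distance of 1.77 Å at the saddle. The guess of 1.85 Å for C9-O7 ended up 0.08 Å too long.

Now the chlorine side. The reactant shows C9-Cl4 of length 1.73 Å at the reactant end of the path. At the saddle point the same bond carries a bond order of 0.90 for C9-Cl4 at the transition state and a C9-Cl4 distance of 1.79 Å at the transition state. The forecast of 2.12 Å for C9-Cl4 lay 0.33 Å too long. The potential imitates ωB97M-V in def2-TZVPD. To match DFT on like steps, the energy of the saddle point was lowered by three tenths of a kcal/mol.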